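The step is drawn as `C=C/[CH:3]=[N+:8](\C)[CH2-:9].CS[C:4]#[CH:7]>>C=C[C@@H:3]1[N:8](C)[CH2:9][CH:7]=[C:4]1SC`. In the partner with the two formal charges, a chain of three atoms reacts: C3 carries a vinyl group and one hydrogen and is double-bonded to N8; N8 carries a methyl group and the formal positive charge; C9, its other neighbour, is a methylene end with the formal negative charge. In the other partner, C4 carries a methylthio group and is triple-bonded to C7, which carries one hydrogen. The step drawn here, read from left to right, is a 1,3-dipolar cycloaddition of an azomethine ylide to an alkyne. Two bonds form: C3-C4 forms between the vinyl-bearing carbon and the sulfur-bearing carbon, and C9-C7 forms between the methylene end and the hydrogen-bearing carbon of the triple bond. These two bonds close a ring of five atoms, N8 and four carbons. In that ring, as drawn, C3-N8 drops to a single bond, C4 and C7 are joined by a double bond, and the formal charges are gone. The vinyl group stays on C3, the methylthio group on C4 and the methyl group on N8, all three outside the ring.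

The energies and distances along the path now take over from the drawing. Throughout, the level is B3LYP-D3(BJ)/def2-SVP in the gas phase and the energies are given in electronic energy, unless something else is named; a barrier is counted from the complex of the two partners. Further, by bond order is meant the Wiberg bond order in the IAO basis. The pairs to watch are C3 with C4 and C9 with C7. For these pairs, at 1% of the stretch of the path in which the bonds change the electronic energy at B3LYP-D3(BJ)/def2-SVP in the gas phase is 0.9 kcal/mol above the complex of the two partners, with C3-C4 at 2.87 Å (bond order 0.06), C9-C7 at 2.65 Å (0.11).

Where does the transition state lie? The transition state lies at 15% of the stretch of the path in which the bonds change. How high is it? The climb comes out as a barrier of 1.6 kcal/mol in electronic energy above the complex of the two partners at B3LYP-D3(BJ)/def2-SVP in the gas phase. The same geometry gives a barrier of 2.5 kcal/mol in electronic energy above the complex of the two partners at ωB97M-V/def2-TZVP//B3LYP-D3(BJ)/def2-SVP in the gas phase. How far have the bond changes come at that saddle point? Judged by how far the bond changes have come at the transition state, 14% on average (under 40% early, over 60% late), the transition state is early; the per cent of the stretch says where it lies on the way, which is another measure.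

Do the two new bonds change together, or one after the other? Along the path C9-C7 changes before C3-C4. And at what points does each new bond reach half of its change? C9-C7 reaches half of its change at 34% of the stretch of the path in which the bonds change, and C3-C4 reaches half of its change at 62% of that stretch. The path has a single stage.

Look again at C3 with C4 and C9 with C7: at 99% of the stretch of the path in which the bonds change the electronic energy at B3LYP-D3(BJ)/def2-SVP in the gas phase is 55.5 kcal/mol below the complex of the two partners, with C3-C4 at 1.62 Å (bond order 0.91), C9-C7 at 1.53 Å (0.99). The point at 99% of that stretch is not the path's end: its energy stands 16.6 kcal/mol above the minimum at the product end of the path. The calculation gives a reaction energy in electronic energy between the minima at the two ends of the path at B3LYP-D3(BJ)/def2-SVP in the gas phase that comes to -72.1 kcal/mol.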